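Start with the two molecules as drawn. In `Cl[C:5]#[N+:2][O-:8]` a chlorine sits on C5, C5 is triply bonded to a positively charged N2, and N2 carries the negatively charged O8. In `CN(C)/[CH:3]=[CH:1]/C=O` the double bond C1-C3 has a dimethylamino group on C3 and an aldehyde group on C1. The product `CN(C)[C@@H:3]1[O:8][N:2]=[C:5](Cl)[C@H:1]1C=O` is a ring of five atoms as drawn, and it still holds the chlorine on C5, the amino group on C3 and the aldehyde on C1.

Reading one side against the other, two bonds form: C5-C1 is a new bond, and O8-C3 is a new bond. C5-N2 drops to a double bond, and C1-C3 drops to a single bond. At the saddle point the reacting atoms form a ring of five atoms, and the aldehyde's carbonyl group is s-trans to the reacting double bond C1-C3. The saddle point and the minima on both sides were optimised at B3LYP-D3(BJ)/def2-SVP in the gas phase; every other level named below is a single point on those structures.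

How high is the climb to this saddle point, and what number does each of the levels attach to it? A word on bookkeeping comes in here: unless something else is named, an energy here is an electronic energy at B3LYP-D3(BJ)/def2-SVP in the gas phase, and a barrier is counted from the separated molecules. With its own structures, the geometry's level arrives at a barrier in electronic energy above the separated molecules at B3LYP-D3(BJ)/def2-SVP in the gas phase that comes to 1.3 kcal/mol. Next in line stands a barrier in electronic energy above the separated molecules at B3LYP/6-31G(d)//B3LYP-D3(BJ)/def2-SVP in the gas phase that comes to 6.4 kcal/mol. Then comes a barrier in electronic energy above the separated molecules at B3LYP-D3(BJ)/def2-TZVP//B3LYP-D3(BJ)/def2-SVP in the gas phase that comes to 2.4 kcal/mol. A different functional name brings a barrier in electronic energy above the separated molecules at PBE0-D3(BJ)/def2-TZVP//B3LYP-D3(BJ)/def2-SVP in the gas phase that comes to 3.3 kcal/mol. The remaining level yields a barrier in electronic energy above the separated molecules at M06-2X/6-311+G(d,p)//B3LYP-D3(BJ)/def2-SVP in the gas phase that comes to 3.9 kcal/mol.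

What does ring closure return? For the geometry's own level the calculation finds a reaction energy of -41.2 kcal/mol in electronic energy between the separate, relaxed molecules of the two sides at B3LYP-D3(BJ)/def2-SVP in the gas phase. Beside it stands a reaction energy of -39.7 kcal/mol in electronic energy between the separate, relaxed molecules of the two sides at B3LYP/6-31G(d)//B3LYP-D3(BJ)/def2-SVP in the gas phase. The next entry is a reaction energy of -37.6 kcal/mol in electronic energy between the separate, relaxed molecules of the two sides at B3LYP-D3(BJ)/def2-TZVP//B3LYP-D3(BJ)/def2-SVP in the gas phase. After that there is a reaction energy of -45.3 kcal/mol in electronic energy between the separate, relaxed molecules of the two sides at PBE0-D3(BJ)/def2-TZVP//B3LYP-D3(BJ)/def2-SVP in the gas phase. The list closes with a reaction energy of -51.1 kcal/mol in electronic energy between the separate, relaxed molecules of the two sides at M06-2X/6-311+G(d,p)//B3LYP-D3(BJ)/def2-SVP in the gas phase.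

Now the differences in the barrier, in the same order of levels. Set against B3LYP-D3(BJ)/def2-SVP, B3LYP/6-31G(d)//B3LYP-D3(BJ)/def2-SVP raises the barrier, counted from the separated molecules, by 5.1 kcal/mol, both in electronic energy in the gas phase. Set against B3LYP-D3(BJ)/def2-SVP, B3LYP-D3(BJ)/def2-TZVP//B3LYP-D3(BJ)/def2-SVP raises the barrier, counted from the separated molecules, by 1.1 kcal/mol, both in electronic energy in the gas phase. Set against B3LYP-D3(BJ)/def2-SVP, PBE0-D3(BJ)/def2-TZVP//B3LYP-D3(BJ)/def2-SVP raises the barrier, counted from the separated molecules, by 2.0 kcal/mol, both in electronic energy in the gas phase. Set against B3LYP-D3(BJ)/def2-SVP, M06-2X/6-311+G(d,p)//B3LYP-D3(BJ)/def2-SVP raises the barrier, counted from the separated molecules, by 2.6 kcal/mol, both in electronic energy in the gas phase.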